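A: A piperidine stands at the centre. Two neighbouring ring carbons each carry an amide nitrogen: one amide leads to a thiazole fused to a saturated ring with a methyl group on its nitrogen, and the other leads to a chloroindole.

B: The full drawing is `c12[nH]c(C(N[C@H]3C[CH2:2][N:5]([C:4]([CH3:6])=[O:3])[CH2:1][C@H]3NC(=O)c3sc4c(n3)CCN(C4)C)=O)cc1cc(Cl)cc2`, with an acetyl group on the piperidine nitrogen N5.

A: No bond forms or breaks: this is a turn around the carbon-nitrogen bond in a tertiary amide. The acetyl group turns about C4-N5. C1 lies beside the ring carbon that bears the thiazole amide nitrogen, and C2 lies beside a ring methylene.

B: Coordinates and energies were obtained with OrbMol v2 (a neural network potential). A blind forecast came first.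

B: The forecaster saw the kind of step, the drawing and a short note on the start, and no number. It reasoned that rotation broke the donation of the nitrogen lone pair into the carbonyl, and that an acetyl amide of a cyclic secondary amine, in the gas phase with nothing around to stabilise the polar planar form, carried a moderate cost, with little added by the bulky neighbours at a saddle where the acetyl stood perpendicular and N5 pyramidalised. It noted that O3 began on the C1 side, within reach of the amide hydrogens on the ring substituents, and judged a hydrogen bond to O3 likely in the starting form. It reckoned that this bond weakened or vanished as the carbonyl swung away, which pushed the barrier up a little. For the final form it placed O3 facing C2, far from those donors, with the methyl C6 pressed toward the more crowded C1 side, and it judged that form the higher one. It allowed that the flexible side chains might recover part of this through other contacts. It also held that C4-N5 lost its partial double bond at the saddle and lengthened.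

A: OrbMol v2 aims to copy ωB97M-V with def2-TZVPD. Which way do the atoms go?

B: In the starting form C1 stands on the side of O3, and in the final form C2 does. The dihedral angle O3-C4-N5-C2 passes from about 160° through 67° at the top of the barrier to about -5°. The torsion angle O3-C4-N5-C1 goes from about 0° through -70° at the top of the barrier to about -155°. At the top of the barrier C1 and C2 straddle the carbonyl plane and lean toward O3.

A: And the turning bond?

B: At the top of the barrier C4-N5 measures 1.42 Å; it is 1.36 Å in the starting form and 1.36 Å in the final form. The guess of 1.45 Å for the axis at the saddle point was 0.03 Å too long. The sum of the three bond angles at N5 is 357° in the starting form, about 345° at the top of the barrier and 355° in the final form. Just one of the two ways over the top was computed. C4-O3 passes from 1.23 Å through 1.22 Å at the top of the barrier to 1.23 Å. C4-C6 is 1.51 Å in the starting form, 1.50 Å at the top of the barrier and 1.51 Å in the final form.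

A: What of the energies?

B: Energies are gas-phase electronic energy, counted from the first minimum. The path crosses a saddle point 17.3 kcal/mol above the start. The barrier comes from a single initial conformer. For the barrier the forecast was 17.5 kcal/mol, 0.2 kcal/mol too high. The second minimum sits 3.6 kcal/mol below the first. That leaves 20.9 kcal/mol for the reverse step. For the end minus the start the guess was 2.0 kcal/mol, 5.6 kcal/mol too high.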